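Study note on one ring closure. The forecaster had the structures, the list of changing bonds, the level and the medium, and it had no number from the calculation. The step as drawn: `N#CC[C:4]([CH:2]=[CH2:6])=[N+:1]=[N-:9]>>N#CC[C:4]1=[CH:2][CH2:6][N:9]=[N:1]1`. The step drawn here, read from left to right, is a 1,5-electrocyclisation of a vinyldiazo compound to a 3H-pyrazole.

Reading the drawing first. C4 carries three groups: the cyanomethyl group, the vinyl group, attached through C2 with C6 at its end, and the diazo group, attached through N1 with N9 at its end. N1 has the formal plus charge and N9 the formal minus charge. C6-N9 forms, so the two chain ends are tied together. C2-C4 rises to a double bond, and C6-C2 and C4-N1 each drop to a single bond. N1-N9 is drawn double on both sides. The product `N#CCC1=CCN=N1` is a five-membered ring.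

The forecaster expected closures of this type to go easily. It reasoned that the cyanomethyl group on C4 should withdraw electrons through its saturated linker and make the dipole slightly less eager to close. It thought that C6 should offer no resistance with only hydrogens on it. It inferred a barrier figure from those points. The forecaster pictured the new bond as long and loose at the transition state, and it fixed a distance for that bond from this picture. The forecaster reasoned that a neutral ring replacing a charge-separated open dipole should release energy. It concluded that the reorganisation of the pi system would keep the transition state central.

Now the calculation. The path has a single stage. Energies are given in electronic energy at ωB97M-V/def2-TZVP//B3LYP-D3(BJ)/def2-SVP in the gas phase, unless something else is named, and a barrier is counted from the minimum at the reactant end of the path. To close the ring, the reactant has to pass a barrier in electronic energy above the minimum at the reactant end of the path at ωB97M-V/def2-TZVP//B3LYP-D3(BJ)/def2-SVP in the gas phase that comes to 23.9 kcal/mol. The blind forecast of 18.0 kcal/mol for the barrier in electronic energy above the minimum at the reactant end of the path at ωB97M-V/def2-TZVP//B3LYP-D3(BJ)/def2-SVP in the gas phase came out 5.9 kcal/mol too low. The step ends with a -18.5 kcal/mol reaction energy in electronic energy between the minima at the two ends of the path at ωB97M-V/def2-TZVP//B3LYP-D3(BJ)/def2-SVP in the gas phase.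

Next comes the geometry and the electron count. The charges are IAO charges and the bond orders are of Wiberg's kind, in the IAO basis, at B3LYP-D3(BJ)/def2-SVP. The new bond closes with a C6-N9 distance of 1.47 Å at the product end of the path, and the path passes through a C6-N9 distance of 2.23 Å at the transition state. The forecast of 2.15 Å for C6-N9 came out 0.08 Å too short, which counts as a hit.

The terminal carbon appears as C6 with a charge of -0.32 e at the reactant end of the path and then C6 with a charge of -0.33 e at the transition state. The terminal nitrogen appears as N9 with a charge of -0.11 e at the reactant end of the path and then N9 with a charge of -0.09 e at the transition state.

Around the forming ring, the calculated structure carries a bond order of 0.44 for C6-N9, alongside a bond order of 1.42 for C2-C4 and a bond order of 1.46 for C6-C2. The nitrogen pair comes with a bond order of 2.11 for N1-N9. C6-N9 has covered 38% of the way to its product bond order. On the position of the transition state along the path, the blind forecast that the transition state would be central does not hold: the transition state is early.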